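One group is all that separates our two dienes: `[CH2:5]=[CH:6][C:9](=[CH2:1])Br` carries a bromine atom on C9, and `C=CC(=C)C` carries a methyl group on that same carbon. We call the two reactions the bromo member and the methyl member. Each diene meets the same ring, `O=C1C=CC(=O)C(Br)=C1`. Let us put both labelled reactions on the board, the bromo member as `Br[C:9]([CH:6]=[CH2:5])=[CH2:1].O=C1C=CC(=O)[CH:7]=[C:4]1Br>>O=C1C=CC(=O)[C@H:7]2[CH2:1][C:9](Br)=[CH:6][CH2:5][C@@:4]12Br` and the methyl member as `C[C:9]([CH:6]=[CH2:5])=[CH2:1].O=C1C=CC(=O)[CH:7]=[C:4]1Br>>C[C:9]1=[CH:6][CH2:5][C@:4]2(Br)C(=O)C=CC(=O)[C@@H:7]2[CH2:1]1`.

Two bonds form, C5-C4 and C1-C7. C9 takes on no new bond of its own, but it is joined directly to C1, and C1 is one end of C1-C7. The changed group therefore sits next to an atom that gains a bond. The other end of the diene, C5, is reached from C9 through C6.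

What does swapping this group do to the barrier? Does the new bond at C1 respond, or the one at C5, or neither?

We fix our convention here: unless something else is named, an energy here is an electronic energy at ωB97M-V/def2-TZVP on geometries from B3LYP-D3(BJ)/def2-SVP in the gas phase, and a barrier is counted from the separated molecules. In the calculation, going from the methyl member to the bromo member raises the barrier in electronic energy above the separated molecules at ωB97M-V/def2-TZVP//B3LYP-D3(BJ)/def2-SVP in the gas phase by 1.2 kcal/mol, from 12.9 kcal/mol to 14.1 kcal/mol.

Now we turn to the two transition states. In each, the reacting atoms form a ring of six atoms, and the shape is endo. For talk of bond progress, charges are IAO charges and bond orders are Wiberg bond orders in the IAO basis, at B3LYP-D3(BJ)/def2-SVP.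

We take C1-C7 to start with, the new bond at the carbon next to the changed group. Is it the bond out in front, in either member? At the transition state of the bromo member, C1-C7 is further along than C5-C4, and at the transition state of the methyl member, C5-C4 is less advanced than C1-C7.

Now we set the two members next to each other: the two members are about the same in the share of its change in bond order that C5-C4 has made, the share of its change in bond order that C1-C7 has made, the charge on C5, the charge on C1, the charge on C4 and the charge on C7, all at the transition state. As for where the saddle point sits on the path, the transition state is early in both members.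

Where does each path end? The new six-membered rings stand in `O=C1C=CC(=O)[C@:4]2(Br)[CH2:5][CH:6]=[C:9](Br)[CH2:1][C@H:7]12` and `C[C:9]1=[CH:6][CH2:5][C@:4]2(Br)C(=O)C=CC(=O)[C@@H:7]2[CH2:1]1`. C6-C9 rises to a double bond, while C5-C6, C9-C1 and C4-C7 each drop to a single bond. For the energy of the whole step, the reaction energy in electronic energy between the separate, relaxed molecules of the two sides at ωB97M-V/def2-TZVP//B3LYP-D3(BJ)/def2-SVP in the gas phase for the methyl member, -47.4 kcal/mol, and that for the bromo member, -47.2 kcal/mol, are about the same.

Finally, a second pair of barriers goes on the board: the barrier in electronic energy above the separated molecules at B3LYP-D3(BJ)/def2-SVP in the gas phase for the methyl member, 6.0 kcal/mol, is lower than that for the bromo member, 7.2 kcal/mol.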